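Student: In this addition to ethyne, what changes when the 3-pyridyl group on sulfur is replaced by a 2-furyl group?

Tutor: Start with the drawings. The 3-pyridyl member is `[CH:8]#[CH:6].c1cncc([S:9][OH:2])c1>>c1cncc([S@:9]([CH:6]=[CH2:8])=[O:2])c1`, and the 2-furyl member is `[CH:8]#[CH:6].c1coc([S:9][OH:2])c1>>c1coc([S@@:9]([CH:6]=[CH2:8])=[O:2])c1`. In both, S9 carries an aromatic ring and the oxygen O2, and O2 carries H2. Ethyne brings in C6 and C8. Two bonds form, C6-S9 and C8-H2, and one breaks, O2-H2. The ring is the one thing that differs. The 3-pyridyl ring has six atoms, one of them nitrogen, and one carbon stands between the ring nitrogen and the carbon bonded to S9. The 2-furyl ring has five atoms, one of them oxygen, and the carbon bonded to S9 is next to that ring oxygen. Either way, the group stands directly on S9, an atom that gains a bond.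

That leaves two questions. How high is the barrier in each member? And what does each transition state look like?

Take the barrier. Unless something else is named, barriers are counted from the separated molecules and given in electronic energy, in the gas phase, at ωB97M-V/def2-TZVP//B3LYP-D3(BJ)/def2-SVP. With that settled, from the 3-pyridyl member to the 2-furyl member the barrier in electronic energy above the separated molecules at ωB97M-V/def2-TZVP//B3LYP-D3(BJ)/def2-SVP in the gas phase goes up by 4.5 kcal/mol, from 13.5 kcal/mol to 18.0 kcal/mol.

Now the transition states. By bond order is meant the Wiberg bond order in the IAO basis, by charge the IAO charge, at B3LYP-D3(BJ)/def2-SVP. The group stands on S9. How far, then, has C6-S9 come in each member, and how far the two bonds of H2? What about the charges on the reacting atoms? The two members are about the same in the mean share of their change in bond order that the three forming and breaking bonds have made, the charge on C8, the charge on C6, the charge on S9, the charge on O2, the charge on H2 and the synchronicity, all at the transition state.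

Look closer at H2, the atom in transit between O2 and C8. For this hydrogen, at the transition state of the 3-pyridyl member, O2-H2 and C8-H2 are about equally far along. Turning to the other ring, at the transition state of the 2-furyl member, O2-H2 and C8-H2 are about equally far along. And where does each saddle point lie along its path? The transition state is central in both members.

Next, the end of the step, where each member arrives at its product, such as `C=C[S@](=O)c1cccnc1` for the 3-pyridyl ring. Here the reaction energy in electronic energy between the separate, relaxed molecules of the two sides at ωB97M-V/def2-TZVP//B3LYP-D3(BJ)/def2-SVP in the gas phase for the 3-pyridyl member, -30.6 kcal/mol, is lower than that for the 2-furyl member, -25.9 kcal/mol.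

One more comparison remains, using the method that produced the geometries. The barrier in electronic energy above the separated molecules at B3LYP-D3(BJ)/def2-SVP in the gas phase for the 2-furyl member, 12.0 kcal/mol, is higher than that for the 3-pyridyl member, 8.1 kcal/mol.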